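In the step `C[C@H:6]1[CH2:7][CH:9]=[N:3]1>>C/[CH:6]=[N:3]/[CH:9]=[CH2:7]`, the bonds that have to be made and broken all lie among C6, C7, C9 and N3. C7-C6 breaks. C7-C9 rises to a double bond. N3-C6 rises to a double bond. C9-N3 drops to a single bond. Between atoms that start apart, no new bond forms: one bond breaks and three change their order.

Take the reactant atom by atom. It is a four-membered ring, closed by N3, C9, C7 and C6 in that sequence. N3 carries a double bond to C9 and a single bond to C6. C9 is a ring carbon with one hydrogen. C7 is a methylene group. C6 carries one hydrogen and a methyl group, and it is the stereocentre of the molecule. All four ring bonds change in this step, and the methyl group and the hydrogens keep their bonds.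

Now the product. Cutting the ring between C6 and C7 leaves the former ring atoms in an open row: C6, N3, C9, C7. C7 ends as a terminal methylene group, double-bonded to C9. C6 keeps its methyl group and its hydrogen and is double-bonded to N3. The stereocentre at C6 is gone, and the drawing instead fixes the C6-N3 double bond, with the methyl group and C9 on opposite sides of it. No hydrogen changes its atom, and neither structure bears a formal charge. The reactant as drawn has one double bond and the product has two, with the single bond C9-N3 between them. The step joins these two structures through one saddle point.

Each number in a solvent rests on single points at the gas-phase geometries, in electronic energy at B3LYP-D3(BJ)/def2-SVP, and is set against the gas phase; the barrier is counted from the minimum at the reactant end of the path; up to 0.5 kcal/mol counts as about the same. For the opening of this ring, the calculation finds a barrier of 31.3 kcal/mol in the gas phase. Acetonitrile raises the barrier by 0.2 kcal/mol in the conductor-like model and raises it by 1.1 kcal/mol in SMD: the first counts as about the same as in the gas phase. Toluene raises the barrier by 0.1 kcal/mol in the conductor-like model and raises it by 0.9 kcal/mol in SMD: the first counts as about the same as in the gas phase. Between the two solvents in the conductor-like model the barrier differs by 0.1 kcal/mol, which counts as about the same. By charge is meant the IAO charge. The labelled atoms are, as drawn, C6, C7, C9 and N3, the atoms of the reactant's ring: C7-C6 breaks, C7-C9 and N3-C6 rise to double bonds, and C9-N3 drops to a single bond. At the transition state the labelled atoms bear about as much charge, signs aside, as at the reactant end of the path. Of every 100 steps computed alike whose labelled atoms bear about as much charge, signs aside, at the transition state, acetonitrile in the conductor-like model lowers the barrier in 51, leaves it about the same in 33 and raises it in 16: this step is one of the 33 with about the same barrier; in SMD acetonitrile raises this step's barrier.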